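How far along its path does the saddle point of this ketene step lie, and where does that stand among steps of its kind?

Good question, and we can begin with the drawing, reading the groups off it one at a time: `CC[CH:5]=[C:4]=O.ClC=[C:8]=[O:2]>>CC[C@H:5]1[C:4](=O)[O:2]/[C:8]1=C\Cl`. The left-hand molecule is a ketene with an ethyl group on C5. A hydrogen sits on C5 as well, and C5 is joined by a double bond to C4, which carries its own oxygen through a second double bond. The other molecule is also a ketene. Its central carbon is C8, with O2 double-bonded on one side and, on the other, a carbon that bears a chlorine atom and a hydrogen. So the chlorine sits one atom away from C8, whereas the ethyl group stands directly on C5. C4 and C8 carry no group of their own beyond those double bonds.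

As drawn, from left to right, this step is a [2+2] cycloaddition of two ketenes to a 4-alkylidene beta-lactone (the diketene type).

Now let us walk through the drawing atom by atom. Two bonds form, C5-C8 and C4-O2, and each joins one ketene to the other. The drawing shows no bond that breaks, and every atom of the two ketenes is still there on the right. C5-C4 drops to a single bond. C8-O2 drops to a single bond. The product therefore holds a four-membered ring, running from C5 to C4, on to O2, on to C8 and back to C5. Each ketene supplies two of those ring atoms: C5 and C4 come from the ethyl-bearing molecule, C8 and O2 from the chlorine-bearing one.

Look next at what each ring atom carries in the product. C5 still bears its ethyl group and its hydrogen. C4 keeps its outer oxygen as a carbonyl group, and O2 now stands beside it in the ring. C8 keeps its double bond to the carbon that bears the chlorine, and that carbon lies outside the ring.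

A path was followed from the saddle point down to both ends of the step. How far have C5-C8 and C4-O2 come at that saddle point?

Counted from the complex of the two partners, the energies are electronic, at B3LYP-D3(BJ)/def2-SVP in the gas phase; how far a bond has come is measured by the share made of its change in Wiberg bond order from end to end of the path. 14.6 kcal/mol up to the saddle point, -32.1 kcal/mol from end to end of the path. At the saddle point C5-C8 measures 1.66 Å (bond order 0.70) and C4-O2 measures 2.45 Å (bond order 0.13). 42%: so far, on the mean, the two forming bonds have come at the saddle point; over 251 steps of the class, computed alike, the median is 33%, and the middle eight tenths run from 26% to 44%: this step lies inside that span. Halved at the median of their reaction energies, -30.8 kcal/mol, these steps show a median of 28% at the saddle points of the more downhill half and of 39% in the other half: in this class the bonds have come less far at the saddle points of the more downhill steps; this step is of the more downhill half. Three classes computed alike, in the order of their median reaction energies, each with that median and with the median of how far the bonds have come at its saddle points: 166 steps of the kind a 1,3-dipolar cycloaddition of a nitrile ylide to an alkene: -61.9 kcal/mol, 23%; this step's own class, 251 steps: -30.8 kcal/mol, 33%; 143 steps of the kind a [2+2] cycloreversion of a beta-lactone to a ketene and a carbonyl compound: +25.4 kcal/mol, 62%. Of every 100 steps of this step's class 97 have the bond in C5-C8's place further along at the saddle point, 0 the one in C4-O2's place, and in 3 the two are level or no call can be made; in this step C5-C8 is the further along. Within 11 points of the median of this step's class: there lie eight of ten or more of its steps, and so much a next step of the class has to allow for; less far the more downhill that next step is. At the more reliable ωB97M-V/def2-TZVP the median reaction energy for the 1,3-dipolar cycloaddition of a nitrile ylide to an alkene would be about -70 kcal/mol in place of -61.9 kcal/mol.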